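Start with what is drawn. The reactant `C[C:8]1([CH3:5])C[C:7](O)=[N:4][O:2]1` is a five-membered ring. C8 is a quaternary ring carbon that carries two methyl groups, one of them C5, and it is bonded to the ring oxygen O2. O2 is bonded to N4, and N4 is doubly bonded to C7, the ring carbon that carries the hydroxyl group. An unlabelled methylene carbon links C7 and C8 and completes the ring. In the product `C[C-:8]1C[C@@:7](O)([CH3:5])[N:4]=[O+:2]1` the methyl carbon C5 sits on C7 beside the hydroxyl group, C8 is drawn with a negative charge and O2 with a positive one.

Two bonds break or form as drawn. C8-C5 breaks. C5-C7 forms. The reacting atoms make a ring of four atoms at the transition state.

What would a chemist say with only these drawings in hand? The forecaster reasoned that a neutral ring going to a charge-separated product without any medium around it should be very costly. It therefore expected a very large barrier. The forecaster argued that a methyl group has no lone pair and no pi system, so that it could not bridge well between the two carbons. It expected the old bond to the methyl group to stretch before the new one gained strength. It also expected one transition state with no intermediate, lying late and looking like the charged product.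

Now the walk along the path itself. Two conventions are needed for it: unless something else is named, an energy here is an electronic energy at B3LYP-D3(BJ)/def2-SVP in the gas phase, and a barrier is counted from the minimum at the reactant end of the path. Also, by bond order is meant the Wiberg bond order in the IAO basis.

The thing to watch on the way up is where the methyl carbon stands between its old and its new partner. The calculation gives a point on the climb: at 24% of the stretch of the path in which the bonds change the electronic energy at B3LYP-D3(BJ)/def2-SVP in the gas phase is 55.9 kcal/mol above the minimum at the reactant end of the path, with C5-C7 at 2.40 Å (bond order 0.07), C8-C5 at 2.07 Å (0.78).

How high is the top? The calculation gives a 78.7 kcal/mol barrier in electronic energy above the minimum at the reactant end of the path at B3LYP-D3(BJ)/def2-SVP in the gas phase. On the same geometries the second method gives an 82.7 kcal/mol barrier in electronic energy above the minimum at the reactant end of the path at ωB97M-V/def2-TZVP//B3LYP-D3(BJ)/def2-SVP in the gas phase. On the height: the blind forecast of 75.0 kcal/mol for the barrier in electronic energy above the minimum at the reactant end of the path at B3LYP-D3(BJ)/def2-SVP in the gas phase came out 3.7 kcal/mol too low.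

Where on the path does that top lie? By the calculation, the transition state lies at 60% of the stretch of the path in which the bonds change. On its position: the blind forecast that the transition state would be late does not hold: judged by how far the bond changes have come, the transition state is central.

Next comes the question of the two bonds to the methyl carbon. For the old bond the calculation finds that C8-C5 is half changed at 48% of the stretch of the path in which the bonds change. For the new bond it finds that C5-C7 is half changed at 61% of that stretch. On the sequence: the blind forecast that C8-C5 would change before C5-C7 along the path has the numbers leaning in its favour: they put C8-C5 ahead, though not by enough on every measure for a firm call.

Does the methyl group rest anywhere on the way across? On the shape of the path: the forecast that the path would run in one stage holds: along the path the bonds change in one stage.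

What remains is the product end, where the methyl carbon has arrived at the hydroxyl-bearing carbon and the energy of the charged ring can be read. The calculation finds that at 100% of the stretch of the path in which the bonds change the electronic energy at B3LYP-D3(BJ)/def2-SVP in the gas phase is 61.2 kcal/mol above the minimum at the reactant end of the path, with C5-C7 at 1.60 Å (bond order 0.92), C8-C5 at 2.64 Å (0.03).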